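What sits on the reacting atoms? The drawing is the place to start: `C[Si](C)(C)CC[CH2:7][N+:2]#[C-:6]>>C[Si](C)(C)CC[CH2:7][C:6]#[N:2]`. On the left, the methylene carbon C7 is bonded to N2, which bears a formal plus charge and a triple bond to the terminal carbon C6, itself bearing a formal minus charge. Behind C7 run two further methylene carbons, and the second of them carries a trimethylsilyl group, so silicon stands three bonds from C7. On the right, C7 is bonded to C6 and N2 is the terminal atom. C7-C6 forms and C7-N2 breaks.

As drawn, from left to right, this step is a rearrangement of an isocyanide to a nitrile.

What could be foreseen from the structures alone? The forecaster pictured a triangular transition state with C7 bridging N2 and C6. It judged the silicon too remote to help C7. It expected C7 to behave like a simple primary alkyl group. The forecaster reasoned that C7 should become loosely bound and partly cationic in the bridge, and that this should fix the barrier. The forecaster argued that a carbon-carbon single bond and a genuine nitrile triple bond should outweigh a carbon-nitrogen single bond and a divalent isocyanide carbon. It expected the step to run downhill, with the remote chain changing that preference very little.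

Every number needs its terms: the level is ωB97M-V/def2-TZVP//B3LYP-D3(BJ)/def2-SVP in the gas phase and the energies are given in electronic energy, unless something else is named; a barrier is counted from the reactant at its lowest located minimum.

How high, then, is the saddle point? The calculation gives a barrier of 37.8 kcal/mol in electronic energy above the reactant at its lowest located minimum at ωB97M-V/def2-TZVP//B3LYP-D3(BJ)/def2-SVP in the gas phase. On that height, the blind forecast of 38.0 kcal/mol for the barrier in electronic energy above the reactant at its lowest located minimum at ωB97M-V/def2-TZVP//B3LYP-D3(BJ)/def2-SVP in the gas phase was 0.2 kcal/mol too high, which counts as a hit. What of the two ends of the step? They are separated by a -20.5 kcal/mol reaction energy in electronic energy between the separate, relaxed molecules of the two sides at ωB97M-V/def2-TZVP//B3LYP-D3(BJ)/def2-SVP in the gas phase. The blind forecast of -23.0 kcal/mol for the reaction energy in electronic energy between the separate, relaxed molecules of the two sides at ωB97M-V/def2-TZVP//B3LYP-D3(BJ)/def2-SVP in the gas phase was 2.5 kcal/mol too low.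

Is a bare electronic barrier the quantity wanted, though? Zero-point energy comes in next, and the calculation arrives at a barrier of 35.9 kcal/mol in electronic energy with zero-point energy above the reactant at its lowest located minimum at ωB97M-V/def2-TZVP//B3LYP-D3(BJ)/def2-SVP in the gas phase. Enthalpy is the next kind, with a barrier of 36.0 kcal/mol in enthalpy above the reactant at its lowest located minimum at ωB97M-V/def2-TZVP//B3LYP-D3(BJ)/def2-SVP in the gas phase. Free energy in the harmonic treatment yields a barrier of 35.9 kcal/mol in free energy (harmonic, 1 atm) above the reactant at its lowest located minimum at ωB97M-V/def2-TZVP//B3LYP-D3(BJ)/def2-SVP in the gas phase.

What about the soft vibrations? In the treatment of low modes after Grimme, each vibration's entropy lies between that of a harmonic oscillator and that of a free rotor, the softer the vibration the closer to the rotor, while zero-point energy and enthalpy stay harmonic. With that treatment the saddle point stands at a barrier of 35.9 kcal/mol in free energy (low modes after Grimme, 1 atm) above the reactant at its lowest located minimum at ωB97M-V/def2-TZVP//B3LYP-D3(BJ)/def2-SVP in the gas phase. The standard state is the last thing to ask about, and it brings a barrier of 35.9 kcal/mol in free energy (low modes after Grimme, 1 M) above the reactant at its lowest located minimum at ωB97M-V/def2-TZVP//B3LYP-D3(BJ)/def2-SVP in the gas phase.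

One question remains: from where is the count taken? So far every count has started from the reactant at its lowest located minimum. The minimum at the reactant end of the path is a starting point of its own, and from there the calculation reports a barrier of 37.5 kcal/mol in electronic energy above the minimum at the reactant end of the path at ωB97M-V/def2-TZVP//B3LYP-D3(BJ)/def2-SVP in the gas phase.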